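Start with the drawings. The diazo compound `C[C:9](C)=[N+:7]=[N-:5]` carries two methyl groups on C9, and N5 is its terminal nitrogen. The alkene `[CH2:1]=[C:3](C)C` has a bare methylene end at C1 and two methyl groups on C3. In the alkene `[CH2:1]=[C:3](C)S(C)(=O)=O`, one of those methyl groups on C3 is replaced by a methylsulfonyl group, and nothing else differs. Two bonds form, C9-C3 and N5-C1. The product of the methyl member, `C[C:3]1(C)[CH2:1][N:5]=[N:7][C:9]1(C)C`, has a five-membered ring. The varied group therefore stands directly on C3, an atom that gains a bond, and next to C1, the atom at the other end of the alkene.

From the structures the forecaster reasoned that C9 would be the nucleophilic end of the dipole. It thought that methyl groups on C3 would push electron density into the double bond and raise its empty orbital. The forecaster expected the methylsulfonyl group to withdraw electron density and lower that orbital. It concluded that the methylsulfonyl member should have the lower barrier, and it guessed a size for the gap.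

Unless something else is named, an energy here is an electronic energy at ωB97M-V/def2-TZVP on geometries from B3LYP-D3(BJ)/def2-SVP in the gas phase, and a barrier is counted from the separated molecules. The blind forecast that the methylsulfonyl member would have the lower barrier holds: the barrier in electronic energy above the separated molecules at ωB97M-V/def2-TZVP//B3LYP-D3(BJ)/def2-SVP in the gas phase for the methylsulfonyl member, 7.0 kcal/mol, is lower than that for the methyl member, 18.0 kcal/mol. In the calculation, the barrier in electronic energy above the separated molecules at ωB97M-V/def2-TZVP//B3LYP-D3(BJ)/def2-SVP in the gas phase of the methylsulfonyl member lies 11.0 kcal/mol below that of the methyl member. As for the size of that gap, the blind forecast of 5.0 kcal/mol for the gap by which the methylsulfonyl member would lie below the other, both barriers taken in electronic energy above the separated molecules at ωB97M-V/def2-TZVP//B3LYP-D3(BJ)/def2-SVP in the gas phase, came out 6.0 kcal/mol too small.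

Now the two transition states. Bond orders are Wiberg bond orders in the IAO basis and charges are IAO charges, at B3LYP-D3(BJ)/def2-SVP. The transition state is early in both members.

The methylsulfonyl group stands on C3. The next bond to ask about is C9-C3. The optimised structures have C9-C3 at 2.36 Å and N5-C1 at 2.17 Å at the transition state of the methyl member, and C9-C3 at 2.37 Å and N5-C1 at 2.07 Å at the transition state of the methylsulfonyl member. The two members are about the same in the C9-C3 distance and the charge on N5, all at the transition state.

Next, the charges on the carbons of that bond. At C3, the charge on C3 at the transition state of the methyl member, 0.00 e, is more positive than that at the transition state of the methylsulfonyl member, -0.27 e. At C9, the charge on C9 at the transition state of the methylsulfonyl member, 0.06 e, is more positive than that at the transition state of the methyl member, 0.02 e. Over at the methylene end, the charge on C1 at the transition state of the methylsulfonyl member, -0.28 e, is more positive than that at the transition state of the methyl member, -0.31 e.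

At the end of the step, the reaction energy in electronic energy between the separate, relaxed molecules of the two sides at ωB97M-V/def2-TZVP//B3LYP-D3(BJ)/def2-SVP in the gas phase for the methylsulfonyl member, -40.6 kcal/mol, is lower than that for the methyl member, -39.2 kcal/mol. A second pair of barriers comes from the geometry calculation itself: the barrier in electronic energy above the separated molecules at B3LYP-D3(BJ)/def2-SVP in the gas phase for the methylsulfonyl member, 0.8 kcal/mol, is lower than that for the methyl member, 14.4 kcal/mol.

Now the other new bond, N5-C1. At the transition state of the methyl member, N5-C1 and C9-C3 are about equally far along. N5-C1 at the transition state of the methylsulfonyl member, 2.07 Å, is shorter than that bond at the transition state of the methyl member, 2.17 Å.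

And the barrier beside the N5-C1 distance at the transition state?

In this pair the lower barrier in electronic energy above the separated molecules at ωB97M-V/def2-TZVP//B3LYP-D3(BJ)/def2-SVP in the gas phase goes with the shorter N5-C1 distance at the transition state.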